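Which bonds change in the step `FC(F)[C:6]([O:9][CH2:5][CH:3]=[CH2:7])=[S:2]>>FC(F)[C:6](=[O:9])[S:2][CH2:7][CH:3]=[CH2:5]`, and where does this step stand in its class? A difluoromethyl group stands on C6, the carbon that carries both S2 and O9, and the allyl chain C5, C3, C7 stands on O9 of the reactant `[CH2:7]=[CH:3][CH2:5][O:9][C:6](=[S:2])C(F)F`; the product is `[CH2:5]=[CH:3][CH2:7][S:2][C:6](=[O:9])C(F)F`. As drawn, from left to right, this step is a [3,3] rearrangement of an O-allylic thiono compound to the S-allylic thiolo compound, drawn as one step. The reactant holds a carbon-sulfur double bond at C6 and a carbon-carbon double bond between C3 and C7, at the end of the chain. The product holds a carbonyl group at C6, and S2 bears the allyl chain through C7. S2-C7 is the new bond, and O9-C5 is lost. C6-O9 rises to a double bond and S2-C6 drops to a single bond. C5-C3 rises to a double bond and C3-C7 drops to a single bond, leaving C5 as the terminal methylene carbon of the product. C5 and C7 each carry two hydrogens, C3 one. The two levels differ in how the energy is computed, not in the structures: the geometries are those of B3LYP-D3(BJ)/def2-SVP; each reaction energy is taken between the reactant and the product, each at its lowest located minimum; all energies are electronic energies in the gas phase. For this step the calculation gives a reaction energy of -10.5 kcal/mol at M06-2X/def2-TZVP and of -11.9 kcal/mol at ωB97M-V/def2-TZVP; that is a shift of -1.4 kcal/mol. In this class, with 344 steps counted, the median shift is -1.4 kcal/mol and eight of ten fall between -1.8 kcal/mol and -1.1 kcal/mol; this step, one of those counted, lies inside that span. With a further step of this class in hand, the class's rule gives that step's reaction energy at ωB97M-V/def2-TZVP as the one at M06-2X/def2-TZVP less 1.4 kcal/mol, usually to within 0.4 kcal/mol, as far as that span reaches from the median; the margin is on the shift between the two levels alone, not on how accurate either level is. Worked on this step, -10.5 kcal/mol less 1.4 kcal/mol makes -11.9 kcal/mol: the value at ωB97M-V/def2-TZVP, to the tenth.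

How often such an estimate holds was counted on some computed cases of the class; for further cases it may hold less often.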